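`O=[N+]([O-])c1cccc([C@H:7]2[CH:8]=[CH:4][CH2:1][S@@:3](=O)[O:9]2)c1`

Two bonds have to break, C1-S3 and C7-O9, in this reaction: `O=[N+]([O-])c1cccc([C@H:7]2[CH:8]=[CH:4][CH2:1][S@@:3](=O)[O:9]2)c1>>O=[N+]([O-])c1cccc(/[CH:7]=[CH:8]/[CH:4]=[CH2:1])c1.O=[S:3]=[O:9]`. The step drawn here, read from left to right, is a retro-hetero-Diels-Alder loss of sulfur dioxide from a sultine to a diene.

The reactant is a six-membered ring of C1, C4, C8, C7, O9 and S3. C1 is a methylene carbon bonded to C4 and S3. C4 and C8 each carry one hydrogen and share the ring's carbon-carbon double bond. C7 carries one hydrogen and an aryl ring, and it is bonded to C8 and O9. That aryl ring holds a nitro group meta to C7, drawn with a positive nitrogen and a negative oxygen. Neither the aryl ring nor the nitro group has a bond on the list of changes. Besides C1 and O9, S3 bears an unlabelled exocyclic oxygen through a double bond, and that oxygen stays on sulfur. C7 and S3 are both stereocentres as drawn.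

In this step C1-S3 breaks and C7-O9 breaks, which opens the ring in two places. C4-C8 drops to a single bond. C1-C4 rises to a double bond, C8-C7 rises to a double bond, and O9-S3 rises to a double bond. New in the organic product is an open chain of two double bonds: C1 is a terminal methylene, and the double bond at C7 is drawn trans, with the aryl ring on C7 opposite C4. S3 now bears just its two oxygens. At the saddle point the reacting atoms C1, C4, C8, C7, O9 and S3 form a ring of six atoms, and the transition state is endo.

Electronic energies in the gas phase, barriers from the reactant at its lowest located minimum; both levels on geometries from B3LYP-D3(BJ)/def2-SVP. At B3LYP/def2-SVP this step's barrier is 17.2 kcal/mol, at B3LYP-D3(BJ)/def2-SVP 17.2 kcal/mol: a move by 0.0 kcal/mol. The 82 steps of its class computed alike show -0.5 kcal/mol in the median for that change, eight of ten between -2.0 kcal/mol and +0.2 kcal/mol: this step lies inside that span. Between B3LYP/def2-SVP and B3LYP-D3(BJ)/def2-SVP the class's median move is small, -0.5 kcal/mol: on a next step of this class computed alike it is the allowance that counts: 1.5 kcal/mol around the barrier at B3LYP/def2-SVP with the median added, as in eight of ten or more of these steps. This step's own sum, 16.7 kcal/mol, misses its barrier at B3LYP-D3(BJ)/def2-SVP by 0.5 kcal/mol: within the allowance; with nothing added the two barriers lie 0.0 kcal/mol apart; this step is one of the 82 steps counted.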